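Here is the step as drawn: `NC(N)=NC(=O)c1n[c:6]([Cl:5])c(NCc2ccc(Cl)cc2)nc1N.C[NH:8]C>>C[NH+:8](C)[c:6]1nc(C(=O)N=C(N)N)c(N)nc1NCc1ccc(Cl)cc1.[Cl-:5]`. As drawn, the step is an attack of a neutral amine on a heteroaryl carbon that bears chlorine. The forecaster reasoned that charge must separate here.

I read both sides of the drawing. On the left, the substrate and the dimethylamine are neutral. On the right stand a cation, charged at N8, and a chloride ion. C6 sits in a six-membered ring with two ring nitrogens. The ring carbon next to C6 bears the benzylamino group. Two more ring carbons carry a primary amino group and the carbonyl side chain. C6-N8 forms and C6-Cl5 breaks, and those are the two bonds that change.

The forecaster expected this separation of charge to be the main cost of the step. It reasoned that the ring would be poorly activated. The forecaster thought the charge from the attack would fall on the positions that carry the two amino groups. It expected those donors to resist taking on more. It judged that the carbonyl group would bring little relief. The forecaster concluded that these costs would all weigh on the barrier. The forecaster pictured C6-N8 largely formed and stretched at the transition state. It reasoned that C6-Cl5 should be clearly elongated since chloride loss would relieve the tetrahedral carbon.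

Now I turn to the calculation, and I commit to one number at a time. A neural network potential, OrbMol v2, supplied both geometries and energies. All is gas phase and free energy (298 K, 1 atm, low modes after Grimme), with the complex of the two partners as the zero, where nothing else is named.

How high is the climb? The calculation gives the step a 35.7 kcal/mol barrier. The blind forecast of 40.0 kcal/mol for the barrier turned out 4.3 kcal/mol too high. I write down the balance of the step as well: a -17.0 kcal/mol reaction energy, between the minima at the two ends of the path, where the products lie together as an ion pair. Only one starting conformer was followed.

Next I want the electrons. Bond orders (Wiberg) and charges are from GFN2-xTB. The dimethylamine has given up charge at the transition state, and the substrate has taken up charge at the transition state. For the two changing bonds I record a C6-N8 bond order of 0.43 at the transition state beside a C6-Cl5 bond order of 0.57.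

Now the distances. I take up the new bond. The optimised structure has C6-N8 at 1.86 Å at the transition state. The forecast of 1.70 Å for C6-N8 turned out 0.16 Å too short. For reference I add C6-N8 at 1.47 Å at the product end of the path.

That leaves the bond that breaks. I note C6-Cl5 at 1.75 Å at the reactant end of the path, and then I set down C6-Cl5 at 2.07 Å at the transition state. The forecast of 2.20 Å for C6-Cl5 turned out 0.13 Å too long. The potential's training target was ωB97M-V/def2-TZVPD, which it reproduces approximately. A fit to DFT on like steps lowered the energy of the saddle point by three tenths of a kcal/mol.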